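`CC[C:5]1=[CH:9][CH:1]=[CH:6]C1.N#C[C:4]#[CH:7]`

An ethyl group sits on C5 of the ring in `CC[C:5]1=[CH:9][CH:1]=[CH:6]C1`, a cyclopentadiene, and C6, at the other end of its diene, carries only a hydrogen. The five-membered ring has double bonds at C5-C9 and C1-C6, with the single bond C9-C1 between them, and a methylene group links C5 and C6 on the far side of the ring. The partner is cyanoacetylene, `N#C[C:4]#[CH:7]`, whose triple bond runs between C4 and C7: C4 carries the cyano group and C7 a hydrogen. Two bonds form as the molecules meet. C5-C7 forms, joining the ethyl-bearing ring carbon to the hydrogen-bearing alkyne carbon, and C6-C4 forms, joining the other diene end to the cyano-bearing alkyne carbon. In the same step, C5-C9 drops to a single bond, C1-C6 drops to a single bond, C9-C1 rises to a double bond, and C7-C4 goes from a triple to a double bond. The product is `CC[C@@:5]12C[C@@H:6]([CH:1]=[CH:9]1)[C:4](C#N)=[CH:7]2`, with a new ring of six atoms through C5, C9, C1, C6, C4 and C7: C5 now bears four carbons, the ethyl carbon among them, and C6 bears three carbons and a hydrogen.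

For this reaction's class there is a card (the numbers of one class's reactions, counted together), made from 36 reactions that we computed ourselves; as drawn, each is a Diels-Alder reaction with an alkyne as the dienophile; they all pair cyanoacetylene or dicyanoacetylene with a cyclopentadiene or a furan that bears one group, or with a 1,3-butadiene that bears one or two groups; each holds 10 to 11 non-hydrogen atoms in all. Electronic energies throughout, at ωB97M-V/def2-TZVP//B3LYP-D3(BJ)/def2-SVP in the gas phase; barriers are measured from the separated molecules. Half of the card's barriers lie under 17.5 kcal/mol, half over it; the middle eight tenths reach from 15.7 kcal/mol to 22.2 kcal/mol. How far the median of the others carries as an estimate, the members show: left out in turn and given it, they are missed by 2.0 kcal/mol on the mean; for 64% of them it lies within two kcal/mol. Made without this reaction, the estimate is 17.5 kcal/mol. This reaction's calculated barrier is 15.4 kcal/mol. The range of eight in ten of the card's barriers has this one under its lower end. The estimate missed by 2.1 kcal/mol, too high; that is about as large as the card's mean error of 2.0 kcal/mol. The card tells the two forming bonds by their length: in each of its reactions the shorter one and the longer one; at the saddle point, the card has the shorter forming bond (C5-C7 here) between 1.97 Å and 2.21 Å in eight of ten reactions and estimates 2.07 Å; calculated: 2.10 Å; the card has the longer forming bond (C6-C4 here) between 2.37 Å and 2.76 Å in eight of ten reactions and estimates 2.52 Å; calculated: 2.44 Å.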